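`c1n[cH:4][n:7][n:6][cH:9]1.COc1cccc(C[C:3]#[CH:2])c1`

Student: Which atoms of this triazine and this alkyne end up bonded to each other, and what does the calculation say of the step?

Tutor: Start with the groups at the reacting atoms: C4 and C9 of the triazine each carry one hydrogen, C2 of the alkyne carries one hydrogen, and C3 bears a methylene group joined to a benzene ring, as drawn in `c1n[cH:4][n:7][n:6][cH:9]1.COc1cccc(C[C:3]#[CH:2])c1>>COc1cccc(C[c:3]2[cH:9]cn[cH:4][cH:2]2)c1.[N:6]#[N:7]`.

The step drawn here, read from left to right, is a Diels-Alder reaction of a triazine or pyridazine with an alkyne in which dinitrogen leaves in the same kinetic step.

From the saddle point the path followed at this level leads down to the aromatic ring and dinitrogen; at the bicyclic adduct's geometry, far below the saddle point, it crosses a nearly flat shelf, falling only a little, without stopping at a minimum: on this path cycloaddition and loss of dinitrogen are one step.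

Now the drawing, atom by atom. The triazine is a six-membered ring of three carbons and three nitrogens. N6 and N7 are neighbours; N6 is bonded to C9, and N7 to C4. The third nitrogen stands on the other side of C4, and an unlabelled ring carbon joins that nitrogen to C9.

The partner is a terminal alkyne, with a triple bond between C2 and C3. On its benzene ring, a methoxy group stands meta to the methylene group.

The right-hand side has two molecules. One is dinitrogen, N6 and N7 joined by a triple bond. The other is a pyridine, a six-membered ring of five carbons and one nitrogen, which is the triazine's third nitrogen. This ring runs from C3 to C9, on to the unlabelled carbon and the nitrogen, then to C4 and C2, and back to C3. The methylene group stands on C3, opposite the ring nitrogen.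

Two bonds are new on the product side: C9-C3 and C4-C2. Two are gone: C9-N6 and N7-C4. C3-C2, a triple bond in the alkyne, is a ring bond of the pyridine. N6-N7, a ring bond of the triazine, is the triple bond of dinitrogen.

Reaction energies are differences between the separate, relaxed molecules of the two sides; both levels are run on one set of geometries, from B3LYP-D3(BJ)/def2-SVP; all energies are electronic energies in the gas phase.

This step's reaction energy reads -97.0 kcal/mol at B3LYP/def2-SVP and -100.9 kcal/mol at B3LYP-D3(BJ)/def2-SVP: the reaction energy shifts by -3.9 kcal/mol.

Among the 296 steps counted for this class, the same change of level shifts the reaction energy by -4.1 kcal/mol in the median, by -5.8 kcal/mol to -3.1 kcal/mol in eight of ten; this step is among those counted and lies inside that span.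

Given a further step of the class, the estimate of the reaction energy at B3LYP-D3(BJ)/def2-SVP is the value at B3LYP/def2-SVP less 4.1 kcal/mol, with a margin of 1.7 kcal/mol, that span's farthest reach from its median; the margin tells how well the one level can stand in for the other in this class, not how accurate either is.

Worked on this step, -97.0 kcal/mol less 4.1 kcal/mol makes -101.1 kcal/mol, where B3LYP-D3(BJ)/def2-SVP gives -100.9 kcal/mol, 0.2 kcal/mol away, inside the margin; if the 4.1 kcal/mol is left out, the gap comes to 3.9 kcal/mol.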